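Look at the ring of six atoms at the saddle point of this step, `C/[C:2]([OH:6])=[C:5](N)/[N:7]=[CH:3]/C>>C[C:2](=[O:6])[C:5]1(N)[NH:7][CH:3]1C`: going round it, you pass H6, O6, C2, C5, C3 and N7. What do the structures tell you? On the left, C2 carries O6 with H6 on it and is double-bonded to C5. C5 carries an amino group and N7, and N7 is double-bonded to C3. On the right, the former H6 sits on N7, and C5, N7 and C3 make up a three-membered ring. Count the changes: two bonds form and one breaks. C5-C3 forms and closes that ring. O6-H6 breaks and N7-H6 forms. C5-C2 drops to a single bond, C2-O6 rises to a double bond, and C3-N7 drops to a single bond.

Where do the structures of this path come from? The saddle point and the minima on both sides were optimised at B3LYP-D3(BJ)/def2-SVP, in the gas phase. Each of the other three levels is a single point on those structures. So what is open? How far does the barrier differ from level to level? And how far does the reaction energy?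

For the energies that come now, barriers are counted from the minimum at the reactant end of the path; unless something else is named they are given in electronic energy, in the gas phase, at B3LYP-D3(BJ)/def2-SVP.

Take the shifts before the barriers, in the order the names suggest: you begin with the level that keeps the basis set, then go to the two that share another one. What happens with the basis set kept? In electronic energy in the gas phase, the change from B3LYP-D3(BJ)/def2-SVP to B3LYP/def2-SVP//B3LYP-D3(BJ)/def2-SVP moves the barrier, counted from the minimum at the reactant end of the path, by 0.6 kcal/mol, which counts as about the same. Now the other basis set, with the next name. In electronic energy in the gas phase, the change from B3LYP-D3(BJ)/def2-SVP to M06-2X/def2-TZVP//B3LYP-D3(BJ)/def2-SVP lowers the barrier, counted from the minimum at the reactant end of the path, by 1.4 kcal/mol. And the remaining level? In electronic energy in the gas phase, the change from B3LYP-D3(BJ)/def2-SVP to ωB97M-V/def2-TZVP//B3LYP-D3(BJ)/def2-SVP lowers the barrier, counted from the minimum at the reactant end of the path, by 2.7 kcal/mol.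

So how high is the barrier itself, level by level? With the saddle point and the minima on both sides kept as optimised at B3LYP-D3(BJ)/def2-SVP, the barrier in electronic energy above the minimum at the reactant end of the path in the gas phase comes to 57.5 kcal/mol at B3LYP-D3(BJ)/def2-SVP, 58.1 kcal/mol at B3LYP/def2-SVP, 56.1 kcal/mol at M06-2X/def2-TZVP and 54.9 kcal/mol at ωB97M-V/def2-TZVP.

Now turn to the two ends of the path, in the same order of levels. At the geometry's own level you have a reaction energy of 8.7 kcal/mol in electronic energy between the minima at the two ends of the path at B3LYP-D3(BJ)/def2-SVP in the gas phase. Beside it stands a reaction energy of 9.6 kcal/mol in electronic energy between the minima at the two ends of the path at B3LYP/def2-SVP//B3LYP-D3(BJ)/def2-SVP in the gas phase. The next value is a reaction energy of 3.5 kcal/mol in electronic energy between the minima at the two ends of the path at M06-2X/def2-TZVP//B3LYP-D3(BJ)/def2-SVP in the gas phase. The remaining one is a reaction energy of 2.3 kcal/mol in electronic energy between the minima at the two ends of the path at ωB97M-V/def2-TZVP//B3LYP-D3(BJ)/def2-SVP in the gas phase.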